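`[CH:3]#[CH:2].C[BH:4]C`

Bonds to track: C3-B4, C2-H4 and B4-H4, with the atoms labelled in `[CH:3]#[CH:2].C[BH:4]C>>C[B:4](C)[CH:3]=[CH2:2]`. As drawn, from left to right, this step is a hydroboration of an alkyne by a free monomeric borane, boron and hydrogen adding to one side over four centres. Left side, for my own reference: `[CH:3]#[CH:2]` is ethyne, with C3 and C2 joined by a triple bond and one hydrogen on each carbon. Its partner `C[BH:4]C` is dimethylborane, where B4 carries two methyl groups and H4. Right side: `C[B:4](C)[CH:3]=[CH2:2]` is dimethylvinylborane, a single molecule holding the atoms of both reactants. C3-B4 and C2-H4 are new on the product side, and B4-H4 is gone. H4 passes from B4 to C2. C3-C2 is drawn double in the product. C3 now carries B4, C2 and its one hydrogen. C2 is a methylene end, with the former H4 beside its original hydrogen. B4 has three carbon neighbours: the two methyl carbons and C3.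

One set of geometries, optimised at B3LYP-D3(BJ)/def2-SVP, serves both levels; the energies are electronic, in the gas phase; by reaction energy is meant the difference between the separate, relaxed molecules of the two sides. This step's reaction energy reads -55.9 kcal/mol at B3LYP-D3(BJ)/def2-SVP and -51.6 kcal/mol at ωB97M-V/def2-TZVP: a shift of +4.3 kcal/mol. Among the 104 steps counted for this class, the same change of level shifts the reaction energy by +3.6 kcal/mol in the median, by +2.8 kcal/mol to +4.4 kcal/mol in eight of ten; among those counted, this step lies inside that span. For a further step in this class, add 3.6 kcal/mol to its reaction energy at B3LYP-D3(BJ)/def2-SVP to estimate the one at ωB97M-V/def2-TZVP, give or take 0.8 kcal/mol, that span's farthest reach from its median; the margin tells how well the one level can stand in for the other in this class, not how accurate either is. For this step the rule yields -55.9 kcal/mol plus 3.6 kcal/mol, that is -52.3 kcal/mol; the value computed at ωB97M-V/def2-TZVP is -51.6 kcal/mol; the difference, 0.7 kcal/mol, is inside the margin.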